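Let me read the drawing: `O=[C:3]=[C:6](F)F.CC(C)[C:2]#[CH:8]>>CC(C)[C:2]1=[CH:8][C:6](F)(F)[C:3]1=O`. Two molecules stand on the left. In the ketene, C3 carries the oxygen through a double bond, and C3 is also doubly bonded to C6. C6 carries two fluorine atoms. In the alkyne, C2 and C8 are joined by a triple bond. C2 carries the isopropyl group. C8 carries one hydrogen. On the right, each of these groups stands on the same carbon as on the left. The oxygen stays on C3, the fluorine atoms stay on C6, the isopropyl group stays on C2 and the hydrogen stays on C8.

As drawn, from left to right, this step is a [2+2] cycloaddition of a ketene with an alkyne to a cyclobutenone.

Now the bonds. Two bonds form: C6-C8 and C3-C2. Each new bond joins a carbon of the ketene to a carbon of the alkyne. C6 bonds to C8, the carbon with the hydrogen. C3 bonds to C2, the carbon with the isopropyl group. C6-C3 drops to a single bond. C2-C8 is drawn triple on the left and double on the right. The drawn product holds a ring of four carbon atoms. On the right, C6 has four single bonds: two to fluorine, one to C3, one to C8.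

I take the drawing as settled. Now I ask what the path does, and I want numbers for that. Here the level is B3LYP-D3(BJ)/def2-SVP in the gas phase, energies are told in electronic energy and a barrier is measured from the complex of the two partners, save where something else is named. By bond order is meant the Wiberg bond order in the IAO basis.

I watch C6-C8 and C3-C2 along the path. In the calculation, 2% of the way along the stretch of the path in which the bonds change, the electronic energy at B3LYP-D3(BJ)/def2-SVP in the gas phase lies 4.1 kcal/mol above the complex of the two partners; C6-C8 measures 2.88 Å (bond order 0.02), C3-C2 measures 2.37 Å (0.11).

Where does the transition state lie? The transition state is reached at 19% of the stretch of the path in which the bonds change.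

How high is it? The calculation gives a 7.4 kcal/mol barrier above the complex of the two partners, in electronic energy at B3LYP-D3(BJ)/def2-SVP in the gas phase. Beside that stands a 9.7 kcal/mol barrier above the complex of the two partners, in electronic energy at ωB97M-V/def2-TZVP//B3LYP-D3(BJ)/def2-SVP in the gas phase.

How far have the two forming bonds come there? At the transition state the two forming bonds stand, on average, at 23% of their change in bond order; under 40% counts as early and over 60% as late, so it is early; the per cent of the stretch measures something else, the place on the way.

Which of them has come further? At the transition state, C6-C8 is less advanced than C3-C2.

Do the two bonds change together or one after the other? Along the path C6-C8 lags behind C3-C2.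

Where does each of them reach the midpoint of its change? C3-C2 reaches half of its change at 23% of the stretch of the path in which the bonds change, and C6-C8 reaches half of its change at 64% of that stretch. Along the path the bonds change in one stage.

I go back to C6-C8 and C3-C2. 98% of the way along the stretch of the path in which the bonds change, the electronic energy at B3LYP-D3(BJ)/def2-SVP in the gas phase lies 33.7 kcal/mol below the complex of the two partners; C6-C8 measures 1.63 Å (bond order 0.91), C3-C2 measures 1.49 Å (0.96).

The point at 98% of that stretch is not the path's end: its energy stands 35.6 kcal/mol above the minimum at the product end of the path. The step has a reaction energy that comes to -69.3 kcal/mol between the minima at the two ends of the path, in electronic energy at B3LYP-D3(BJ)/def2-SVP in the gas phase.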